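In `CCO[CH2:9][C:2][Cl:4]>>CCO/[CH:9]=[CH:2]/[Cl:4]`, how far has H9 travelled on its way from C9 to C2 when the saddle point is reached, and what does the passage cost? As drawn, from left to right, this step is a 1,2-shift of hydrogen in a singlet carbene. The drawn reactant has C2 bonded to two neighbours, C9 and Cl4, while C9 carries the ethoxy oxygen, H9 and a second hydrogen. H9-C2 forms and H9-C9 breaks in the same step, and C9-C2 rises to a double bond; the product keeps the ethoxy group on C9 and the chlorine on C2. Where does H9 stand between its two carbons at the transition state, and where do the electrons go as it crosses?

The bond to be broken starts as H9-C9 measuring 1.12 Å at the reactant end of the path, and the bond to be made ends as H9-C2 measuring 1.09 Å at the product end of the path. Between these two ends, the saddle point has H9-C2 at 1.49 Å and H9-C9 at 1.23 Å at the transition state. By bond order is meant the Wiberg bond order in the IAO basis, by charge the IAO charge, at B3LYP-D3(BJ)/def2-SVP. The two bonds to H9 there show H9-C2 with a bond order of 0.31 at the transition state and H9-C9 with a bond order of 0.59. How far has each of them come? H9-C2 has made 30% of its change in bond order, and H9-C9 has made 33% of its change in bond order. H9-C9 and H9-C2 are about equally far along at the transition state. The remaining bonds of the reacting carbon show C9-C2 with a bond order of 1.28 at the transition state and C2-Cl4 with a bond order of 1.12.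

Where between reactant and product does this point lie? On average the two forming and breaking bonds stand at 32% of their change in bond order. The transition state is early, and the path has a single stage.

Now the electrons. The charges start from 0.13 e on H9 at the reactant end of the path, -0.06 e on C9 and -0.15 e on C2. Next come 0.21 e on H9 at the transition state, 0.03 e on C9 and -0.28 e on C2.

Open still are the height of the passage and the end of the step. Barriers are counted from the minimum at the reactant end of the path; unless something else is named they are given in electronic energy with zero-point energy, in the gas phase, at B3LYP-D3(BJ)/def2-TZVP//B3LYP-D3(BJ)/def2-SVP. The calculation gives a barrier in electronic energy with zero-point energy above the minimum at the reactant end of the path at B3LYP-D3(BJ)/def2-TZVP//B3LYP-D3(BJ)/def2-SVP in the gas phase that comes to 3.6 kcal/mol. The step ends with a reaction energy of -60.3 kcal/mol in electronic energy with zero-point energy between the minima at the two ends of the path at B3LYP-D3(BJ)/def2-TZVP//B3LYP-D3(BJ)/def2-SVP in the gas phase.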